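Bonds to make and break, named by atom label, for this step: `CN(C)[c:5]1o[n:2][c:1](C)[cH:3]1>>CN(C)[C:5]12O[N:2]1[C:1](C)=[CH:3]2`. A carbon-nitrogen bond forms, an aromatic carbon-carbon bond becomes a double bond, an aromatic carbon-carbon bond becomes a single bond, an aromatic carbon-nitrogen bond becomes a single bond, an aromatic carbon-oxygen bond becomes a single bond and an aromatic nitrogen-oxygen bond becomes a single bond: this pattern the step shares with the other members of its class, steps that start from one molecule, all from two public data sets, all recomputed at one level. For the class it counts which bonds change and which of them share an atom, nothing else in the molecule; no member has more than 10 non-hydrogen atoms.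

The reactant is a five-membered aromatic ring, an isoxazole, with the ring oxygen between C5 and N2. N2 is bonded to C1, C1 to C3, and C3 back to C5. C5 carries the dimethylamino group, C1 carries a methyl group, C3 carries one hydrogen, and N2 has no substituent. In a drawing with localised bonds, C5-C3 and C1-N2 are the double bonds and C1-C3 is a single bond. C5-N2 forms across the ring, between the two atoms bonded to the ring oxygen. None of the bonds is drawn as breaking outright. C5-C3 drops to a single bond, C1-N2 drops to a single bond, and C1-C3 rises to a double bond. The product is a fused bicycle: a three-membered ring of C5, the oxygen and N2, and a four-membered ring of C5, N2, C1 and C3, with C5-N2 as the shared edge. C5 now holds four single bonds, to the dimethylamino nitrogen, the oxygen, N2 and C3. N2 now bears three ring bonds. C1 bears the methyl group and C3 its hydrogen, on either end of the new double bond.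

One level throughout, B3LYP-D3(BJ)/def2-SVP, gas phase, geometries and harmonic frequencies included; in this class one molecule passes through the saddle point; each barrier is taken from the minimum at the reactant end of the path. At absolute zero the vibrations still hold energy, the zero-point energy; its change up to the saddle point corrects the electronic barrier. This step has an electronic barrier of 79.2 kcal/mol; with zero-point energy it stands at 76.5 kcal/mol: a correction of -2.7 kcal/mol. 32 steps of the class are counted: their median correction is -3.2 kcal/mol, and four of five run from -3.6 kcal/mol to -2.5 kcal/mol; this step's correction lies inside that range. To estimate a further step of this class, take 3.2 kcal/mol off its electronic barrier and expect to be within 0.7 kcal/mol, as for at least four in five counted steps. Checked on this step itself: 76.0 kcal/mol from the rule, 76.5 kcal/mol from the calculation, a distance of 0.5 kcal/mol, inside the margin.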